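A: The forecaster had the structures, the bonds that change, the level and the medium, and it had no number from the calculation. It looked at this step: `N#Cc1cccc([C@@H:5]2[CH:3]=[CH:6][CH2:9][S@@:7](=O)[O:4]2)c1>>N#Cc1cccc(/[CH:5]=[CH:3]\[CH:6]=[CH2:9])c1.O=[S:7]=[O:4]`

B: What kind of step is that?

A: The step drawn here, read from left to right, is a retro-hetero-Diels-Alder loss of sulfur dioxide from a sultine to a diene.

B: Read the ring for me, atom by atom.

A: The ring has six atoms: C5, C3, C6, C9, S7 and O4. C5 carries the aryl ring with its cyano group, and C9 is a methylene end bound to S7. C5-O4 breaks and C9-S7 breaks. C6-C3 drops to a single bond. C3-C5 rises to a double bond, C9-C6 rises to a double bond, and O4-S7 rises to a double bond.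

B: What did the forecaster make of those two breaking bonds?

A: It reasoned that loosening C5-O4 would put benzylic character on C5, with the aryl ring spreading it out. C9 should get no such help. The forecaster expected C5-O4 to be strongly stretched at the transition state. The forecaster reasoned that a large, soft sulfur would tolerate a long partial bond, and it expected C9-S7 to be the longer of the two.

B: And the height of the barrier, and the place of the transition state?

A: The forecaster judged the ring weakly held. It expected the aryl group at C5 to bring the barrier down further. The products should lie level with the reactant or a little above it, so the transition state should sit near the middle of the path.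

B: Now the calculation. How high is the climb?

A: What follows is electronic energy at ωB97M-V/def2-TZVP on geometries from B3LYP-D3(BJ)/def2-SVP in the gas phase wherever nothing else is named, with each barrier counted from the minimum at the reactant end of the path. The path computed for this step runs through the endo saddle point. The loss of sulfur dioxide costs a barrier in electronic energy above the minimum at the reactant end of the path at ωB97M-V/def2-TZVP//B3LYP-D3(BJ)/def2-SVP in the gas phase that comes to 26.4 kcal/mol. The blind forecast of 25.0 kcal/mol for the barrier in electronic energy above the minimum at the reactant end of the path at ωB97M-V/def2-TZVP//B3LYP-D3(BJ)/def2-SVP in the gas phase came out 1.4 kcal/mol too low, which counts as a hit.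

B: Is there any intermediate along the way?

A: The path has a single stage, and the saddle point has a single imaginary frequency of 357i cm-1.

B: Take the carbon-sulfur bond.

A: The optimised structures give a C9-S7 distance of 1.85 Å at the reactant end of the path and a C9-S7 distance of 2.24 Å at the transition state. The forecast of 2.45 Å for C9-S7 came out 0.21 Å too long.

B: And the carbon-oxygen bond?

A: It goes from a C5-O4 distance of 1.44 Å at the reactant end of the path to a C5-O4 distance of 2.00 Å at the transition state. The forecast of 2.25 Å for C5-O4 came out 0.25 Å too long.

B: What do the bond orders look like at that point?

A: By bond order is meant the Wiberg bond order in the IAO basis, by charge the IAO charge, at B3LYP-D3(BJ)/def2-SVP. The saddle point carries a C9-S7 bond order of 0.43 at the transition state and a C5-O4 bond order of 0.37. Along the carbon chain it has a C3-C5 bond order of 1.35 and a C9-C6 bond order of 1.34, beside a C6-C3 bond order of 1.49. The link between oxygen and sulfur shows an O4-S7 bond order of 1.09.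

B: What about the charges on that pair?

A: O4 carries a charge of -0.57 e on O4 at the reactant end of the path and a charge of -0.70 e on O4 at the transition state. S7 carries a charge of 1.25 e on S7 at the reactant end of the path and a charge of 1.28 e on S7 at the transition state.

B: And the motion in the imaginary mode?

A: Of the stretching of the two breaking bonds in the imaginary mode, C9-S7 makes up 32%, and of the stretching of the two breaking bonds in the imaginary mode, C5-O4 makes up 68%.

B: How far have the two bonds come?

A: C9-S7 has covered 51% of the way to its product bond order at the transition state, and C5-O4 has covered 61% of the way to its product bond order. On average the two breaking bonds stand at 56% of their change in bond order, with a synchronicity of 0.92 at the transition state. The blind forecast that the transition state would be central holds: the transition state is central.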